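In `[F:7][C:8][F:5].C[C:3]#[CH:2]>>C[C:3]1=[CH:2][C@:8]1([F:7])[F:5]` the bonds to make are C8-C2 and C8-C3, and no bond has to be broken outright. As drawn, from left to right, this step is an addition of a singlet carbene to an alkyne (a cyclopropene forms). The carbene, `[F:7][C:8][F:5]`, is difluorocarbene: three atoms, with C8 in the middle holding F7 and F5 and nothing else. That carbon has two bonds as drawn and carries no hydrogen and no formal charge. The alkyne, `[CH:2]#[C:3]C`, is propyne, a chain of three carbons. C2 is the end of the triple bond and bears one hydrogen; C3 is the inner carbon of the triple bond and bears the methyl group. The two alkyne carbons therefore carry different things, one a hydrogen and the other a methyl group, and the carbene carbon has to bond to both of them. Neither reactant has a ring. The methyl carbon has no label and takes no part in the bond changes as drawn. Both new bonds start from the one atom, C8, and end on the two neighbouring atoms of the triple bond, so C8 goes from two bonds to four. C2-C3 drops to a double bond in the same step. The product, `C[C:3]1=[CH:2][C:8]1([F:7])[F:5]`, has a new ring of three carbons, C2, C3 and C8, and the double bond lies inside it. C8 is now a ring carbon bearing F7 and F5, C2 keeps its hydrogen and C3 its methyl group. The geometries come from B3LYP-D3(BJ)/def2-SVP; the barriers, electronic energies in the gas phase, count from the separated molecules. At B3LYP-D3(BJ)/def2-SVP this step's barrier is 6.3 kcal/mol, at ωB97M-V/def2-TZVP 13.5 kcal/mol: a move by +7.2 kcal/mol. The class's own record, 30 steps computed alike: a median move of +6.7 kcal/mol, eight of ten from +5.7 kcal/mol to +7.3 kcal/mol: this step lies inside that span. Add the class's median to a barrier at B3LYP-D3(BJ)/def2-SVP: in eight of ten or more of these steps the sum lay within 1.0 kcal/mol of the barrier at ωB97M-V/def2-TZVP; on a next step of the class allow for as much. On this step itself 6.3 kcal/mol with the median added gives 13.0 kcal/mol, 0.5 kcal/mol from the 13.5 kcal/mol at ωB97M-V/def2-TZVP: within that allowance; without the median added the miss is 7.2 kcal/mol; this step is itself among the 30 steps counted.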